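Bonds to make and break in `CO[B:4](OC)[CH2:8]/[CH:9]=[CH:5]/Cl.C=C[CH:2]=[O:1]>>C=C[C@@H:2]([C@H:5](Cl)[CH:9]=[CH2:8])[O:1][B:4](OC)OC`: C5-C2 forms, B4-O1 forms, C8-B4 breaks. So two bonds form and one breaks, and the rest of the work is bookkeeping along the chain and at the carbonyl.

Start with the boron partner, `CO[B:4]([CH2:8]/[CH:9]=[CH:5]/Cl)OC`. B4 carries two methoxy groups and the chain through C8, a methylene carbon. C8 is joined to C9, C9 is double-bonded to C5, and C5 bears the chlorine. The other partner, `C=C[CH:2]=[O:1]`, is an aldehyde with a vinyl group on the carbonyl carbon: C2 is that carbon and O1 its oxygen.

Note where the new carbon-carbon bond goes. It goes to C5, the chlorine-bearing end of the chain, and C8 is the end that held boron. The chain comes in bound through C8 and ends up bound through C5, so it has been turned around. C9-C8 rises to a double bond and C5-C9 drops to a single bond, which leaves a vinyl group with a methylene end. At the carbonyl, O1-C2 drops to a single bond.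

Now read the product, `[CH2:8]=[CH:9][C@@H:5](Cl)[C@H:2](C=C)[O:1][B:4](OC)OC`. C2 bears O1, C5, a hydrogen and the vinyl group it had from the start. C5 bears the chlorine, C2, C9 and a hydrogen. Both are stereocentres as drawn, and they stand next to each other. B4 ends with three oxygens, O1 and the two methoxy oxygens, and with no carbon on it. The two methoxy groups and the vinyl group on C2 keep their bonds throughout, and no atom carries a formal charge on either side as drawn.

Walk round the changing bonds: B4, O1, C2, C5, C9, C8, and back to B4. At the saddle point these reacting atoms form a ring of six atoms, and the optimised structure has that ring as a boat.

Energies are electronic, at B3LYP-D3(BJ)/def2-SVP; the barrier is counted from the complex of the two partners; each number in a solvent rests on single points at the gas-phase geometries and is set against the gas phase; 0.5 kcal/mol or less counts as about the same.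

The calculation finds a barrier of 15.8 kcal/mol in the gas phase for this step.

In the conductor-like model acetonitrile raises the barrier by 0.8 kcal/mol and toluene raises it by 0.5 kcal/mol: the second counts as about the same as in the gas phase.

In SMD acetonitrile raises the barrier by 0.5 kcal/mol and toluene raises it by 0.3 kcal/mol: both count as about the same as in the gas phase.

Which of the two continuum models is used, the conductor-like one or SMD, moves the barrier by no more than 0.5 kcal/mol for either solvent.

The charges are IAO charges.

The labelled atoms are O1 and C2 of the aldehyde, B4, and C8, C9 and C5 of the chain; at them C5-C2 and B4-O1 form, C8-B4 breaks, C9-C8 rises to a double bond, and C5-C9 and O1-C2 drop to single bonds.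

The labelled atoms bear 0.20 e less charge, whatever its sign, at the transition state than at the reactant end of the path.

Of every 100 steps computed alike whose labelled atoms bear over 0.10 e less charge, signs aside, at the transition state, acetonitrile in the conductor-like model lowers the barrier in 31, leaves it about the same in 36 and raises it in 33: this step is one of the 33 with the higher barrier; in SMD acetonitrile leaves this step's barrier about the same.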